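Both reactions join the furan `Cc1ccc(C)o1` to an aldehyde, drawn here for one member: `C[c:5]1o[c:8](C)[cH:2][cH:6]1.COC(=O)OC[CH:4]=[O:7]>>COC(=O)OC[C@H:4]1[C@:5]2(C)O[C@@:8](C)([CH:2]=[CH:6]2)[O:7]1`. The ring carbons C5 and C8 each bear a methyl group and stand on the ring oxygen, while the aldehyde contributes C4 and O7. The bonds C5-C4 and C8-O7 form, C4-O7 drops to a single bond and C6-C2 rises to a double bond. The one change lies in the aldehyde: `COC(=O)OC[CH:4]=[O:7]` in the methoxycarbonyloxy member, `COCC[CH:4]=[O:7]` in the methoxymethyl member. In each, the varied group stands on the methylene carbon joined to C4, on no atom that gains a bond. The methoxycarbonyloxy group bonds to that carbon through oxygen, while the methoxymethyl group bonds through carbon, with its ether oxygen one atom out.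

From these structures the forecaster reasoned that the furan would supply the filled orbital and the carbonyl the empty one. Anything that lowered the empty orbital of the carbonyl should then make C4 a better acceptor and ease the reaction. The acylated oxygen of the methoxycarbonyloxy group was thought to withdraw strongly by induction. The ether oxygen of the methoxymethyl member should pull only weakly on C4. The forecaster expected the lower barrier for the methoxycarbonyloxy member. It expected the activation of C4 to be the main source of the gap, with a contact in the endo arrangement adding a little. It also guessed a definite size for that gap.

Here the level is ωB97M-V/def2-TZVP//B3LYP-D3(BJ)/def2-SVP in the gas phase, energies are told in electronic energy and a barrier is measured from the separated molecules, save where something else is named. On the direction of the effect, the blind forecast that the methoxycarbonyloxy member would have the lower barrier holds: the barrier in electronic energy above the separated molecules at ωB97M-V/def2-TZVP//B3LYP-D3(BJ)/def2-SVP in the gas phase for the methoxycarbonyloxy member, 17.5 kcal/mol, is lower than that for the methoxymethyl member, 22.8 kcal/mol. The blind forecast of 2.5 kcal/mol for the gap by which the methoxycarbonyloxy member would lie below the other, both barriers taken in electronic energy above the separated molecules at ωB97M-V/def2-TZVP//B3LYP-D3(BJ)/def2-SVP in the gas phase, came out 2.8 kcal/mol too small. In the calculation, the barrier in electronic energy above the separated molecules at ωB97M-V/def2-TZVP//B3LYP-D3(BJ)/def2-SVP in the gas phase of the methoxycarbonyloxy member lies 5.3 kcal/mol below that of the methoxymethyl member.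

C4 is the reacting atom that carries the varied chain. The bond to look at is C5-C4, and then C8-O7. Charges are IAO charges and bond orders are Wiberg bond orders in the IAO basis, at B3LYP-D3(BJ)/def2-SVP. At the transition state of the methoxycarbonyloxy member, C8-O7 is less advanced than C5-C4, and C5-C4 is further along than C8-O7 at the transition state of the methoxymethyl member. Across the reacting atoms, the two members are about the same in the share of its change in bond order that C5-C4 has made, the share of its change in bond order that C8-O7 has made, the charge on C5, the charge on C8, the charge on C4 and the charge on O7, all at the transition state. Along the path, the transition state is central in both members. At the end of the step, the reaction energy in electronic energy between the separate, relaxed molecules of the two sides at ωB97M-V/def2-TZVP//B3LYP-D3(BJ)/def2-SVP in the gas phase for the methoxycarbonyloxy member, -3.7 kcal/mol, is lower than that for the methoxymethyl member, -1.6 kcal/mol. Returning to the barriers, the barrier in electronic energy above the separated molecules at B3LYP-D3(BJ)/def2-SVP in the gas phase for the methoxycarbonyloxy member, 15.9 kcal/mol, is lower than that for the methoxymethyl member, 21.9 kcal/mol.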